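`Fc1ccccc1-c1ccsc1[CH:4]=[O:3].[RuH:5]<-1<-2<-3<-4<-56(<-[c]7([cH]1[c]2([cH]3[c]5(C)[cH]74)C)C)<-[NH2:6]CC[N]6S(C)(=O)=O`

A: On both sides of this step the thiophene keeps its fluorophenyl group, and Ru5 keeps its ring ligand and its chelate ring.

B: Here the aldehyde and the ruthenium hydride complex turn into the alcohol and the ruthenium amido complex: `Fc1ccccc1-c1ccsc1[CH:4]=[O:3].[RuH:5]<-1<-2<-3<-4<-56(<-[c]7([cH]1[c]2([cH]3[c]5(C)[cH]74)C)C)<-[NH2:6]CC[N]6S(C)(=O)=O>>Fc1ccccc1-c1ccsc1[CH2:4][OH:3].[Ru:5]<-1<-2<-3<-4<-56([NH:6]CC[N]6S(=O)(=O)C)<-[cH]6[c]1(C)[cH]2[c]3([cH]4[c]56C)C`.

A: The step is the reduction of a carbonyl group by a ruthenium hydride and the amine bound beside it. What sits on the metal?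

B: In the starting complex Ru5 carries mesitylene and a mesylated ethylenediamine.

A: Which atoms carry the change?

B: As drawn, C4-H5 and O3-H6 form while Ru5-H5 and N6-H6 break.

A: What supplied the geometries?

B: OrbMol v2 (a neural network potential) gave coordinates and energies.

A: How do the partners sit?

B: The two molecules lie together as a single complex at the start and at the end. The aromatic ring on C4 points away from the ring ligand of Ru5, and the opposite arrangement was not computed.

A: The forecaster was given the drawing, the kind of step, the method and a note on the starting form, but no number. The forecaster expected a concerted but uneven transfer in the outer sphere, with H5 moving from the metal to C4 first and H6 following from N6 to O3, helped by the hydrogen bond that already held the aldehyde before the step. It reasoned that the mesyl group drew electrons from the chelate, which made H6 more acidic and the hydride less eager than with a plain diamine. It judged that the acidic proton polarised the carbonyl strongly and that an aldehyde carbon stood open to attack. It expected the thiophene and the fluorophenyl group to stabilise the carbonyl a little, at a small cost in the barrier, and it counted on no help from any contact between the ring ligand and the aryl group. It reasoned that a concerted motion carrying little charge met no penalty, and it settled on a small barrier. It judged that reducing the aldehyde released about what dehydrogenating the metal complex cost, and that the new amido nitrogen, with the alcohol held beside it, tipped the step slightly downhill, mistaking that nitrogen, N6, for the sulfonyl-stabilised one, though the mesyl group sits on the other nitrogen of the chelate. It expected a hydride well advanced but early in character at the saddle point, with C4-H5 still long and Ru5-H5 stretched only a little.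

B: Now the calculation. OrbMol v2 was fitted to ωB97M-V/def2-TZVPD; a small network trained at this level on similar steps corrected its electronic energies. Electronic energies include no zero-point energy, and a hydrogen moves in this step. Energies are gas-phase electronic energy, counted from the first minimum. The calculation shows a 21.2 kcal/mol barrier. Only one starting conformer and arrangement of the partners was followed. The step ends 1.5 kcal/mol above its start, and the end minimum faces a return barrier of 19.7 kcal/mol.

A: And the verdict on those energies?

B: The guess for the barrier, 7.0 kcal/mol, proved 14.2 kcal/mol too low. The guess of -2.0 kcal/mol for the end minus the start turned out 3.5 kcal/mol too low.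

A: What does the saddle point look like?

B: The hydride still bridges metal and carbon at the transition state, nearer to carbon, while the proton is on the move. C4-H5 reads 1.21 Å at the saddle point, and at the saddle point O3-H6 reads 1.39 Å. Ru5-H5 is 1.96 Å in the transition state, and N6-H6 is 1.14 Å at the transition state. O3-C4 is 1.32 Å at the saddle point, and at the transition state Ru5-N6 stands at 2.10 Å. The angle Ru5-H5-C4 is 140° in the transition structure, and at the transition state the angle N6-H6-O3 comes to 166°.

A: How did the forecast lengths fare?

B: On C4-H5 at the saddle the forecaster said 1.62 Å, which is 0.41 Å too long. For Ru5-H5 at the saddle the forecast was 1.72 Å, 0.24 Å too short.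

A: What about the geometries on either side of the saddle point?

B: No bond lengths are given for the start and the end, as too few were checked.

A: What stays open about the path?

B: The path runs through to the alcohol, and it is less sure that no ion pair, with the hydride alone moved, lies on the way behind a saddle point of its own.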